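In `C[C:9](=[CH2:3])[C:1](C1CCCC1)=[N+:7]=[N-:2]>>C[C:9]1=[C:1](C2CCCC2)[N:7]=[N:2][CH2:3]1`, which bonds have to be made, which change their drawn order, and what is the molecule on each side?

The step drawn here, read from left to right, is a 1,5-electrocyclisation of a vinyldiazo compound to a 3H-pyrazole.

N2-C3 has to be made; it is the one new bond of the drawing, and no pair of bonded atoms comes apart. C3-C9 drops to a single bond. C9-C1 rises to a double bond. C1-N7 drops to a single bond. The reactant is an open chain that runs from the methylene end C3 through the alkene carbon C9 and the diazo carbon C1 to N7 and the terminal N2. C3 bears two hydrogens, C9 a methyl group and C1 a cyclopentyl group. N7 carries a formal positive charge and N2 a formal negative charge. The product is a molecule with a five-membered ring that holds three carbons and two adjacent nitrogens. On the product side C3 is a ring methylene carbon, and the methyl and cyclopentyl groups stand on the two carbons of the ring double bond. Neither N7 nor N2 bears a formal charge there.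

A reaction energy is the difference between the reactant and the product, each at its lowest located minimum; all energies are electronic energies in the gas phase; both levels are run on one set of geometries, from B3LYP-D3(BJ)/def2-SVP. The reaction energy of this step is -9.8 kcal/mol at B3LYP-D3(BJ)/def2-SVP, -16.3 kcal/mol at ωB97M-V/def2-TZVP; that is a shift of -6.5 kcal/mol. Within the class, over 99 counted steps, the median shift is -6.7 kcal/mol and eight of ten fall between -8.0 kcal/mol and -5.7 kcal/mol; this step is among those counted and lies inside that span. For a further step of this class, the class's rule gives that step's reaction energy at ωB97M-V/def2-TZVP as the one at B3LYP-D3(BJ)/def2-SVP less 6.7 kcal/mol, allowing 1.3 kcal/mol (how far that span reaches from its median); what the margin covers is the shift's spread among the counted steps, not the error of either level. On this step: -9.8 kcal/mol less 6.7 kcal/mol gives -16.5 kcal/mol; the calculation at ωB97M-V/def2-TZVP has -16.3 kcal/mol, a gap of 0.2 kcal/mol, inside the margin; without the median shift the two values lie 6.5 kcal/mol apart.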